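The question is which bonds have to be made and which broken in `F/[CH:8]=[CH:7]/[CH:6]=[CH2:9].O=C(C(F)(F)F)[CH:5]=[CH2:1]>>O=C(C(F)(F)F)[C@H:5]1[C@H:8](F)[CH:7]=[CH:6][CH2:9][CH2:1]1`, and what stands at the reacting atoms. The step drawn here, read from left to right, is a Diels-Alder reaction.

The bonds to be made are C9-C1 and C8-C5. No pair of bonded atoms comes apart; what is lost is double-bond character. C7-C8 drops to a single bond, as do C9-C6 and C1-C5, while C6-C7, drawn single in the open chain, rises to a double bond.

On the left stand two molecules. The diene `[CH2:9]=[CH:6]/[CH:7]=[CH:8]/F` is a fluorinated butadiene, a chain of four carbons running C8, C7, C6, C9, with fluorine on C8 and a methylene end at C9. The dienophile `[CH2:1]=[CH:5]C(=O)C(F)(F)F` is a vinyl ketone: C1 is its methylene end, and C5 carries the trifluoroacetyl group.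

On the right stands one molecule, `O=C([C@@H:5]1[CH2:1][CH2:9][CH:6]=[CH:7][C@H:8]1F)C(F)(F)F`, a cyclohexene whose six ring atoms are all carbon. C9 and C1 are adjacent methylene groups in this ring. C8 and C5, bearing the fluorine and the trifluoroacetyl group, are neighbouring stereocentres.

One set of geometries, optimised at B3LYP-D3(BJ)/def2-SVP, serves both levels; each reaction energy is taken between the separate, relaxed molecules of the two sides; electronic energies in the gas phase are used throughout. From B3LYP/def2-SVP to B3LYP-D3(BJ)/def2-SVP this step's reaction energy goes from -37.2 kcal/mol to -45.6 kcal/mol, a shift of -8.4 kcal/mol. Within the class, over 4,069 counted steps, shifts run from -11.3 kcal/mol to -7.7 kcal/mol in eight cases of ten, with a median of -9.3 kcal/mol; among those counted, this step lies inside that span. With a further step of this class in hand, the estimate of the reaction energy at B3LYP-D3(BJ)/def2-SVP is the value at B3LYP/def2-SVP less 9.3 kcal/mol; the margin is 2.0 kcal/mol, that span's farthest reach from its median; what the margin covers is the shift's spread among the counted steps, not the error of either level. On this step: -37.2 kcal/mol less 9.3 kcal/mol gives -46.5 kcal/mol, against -45.6 kcal/mol at B3LYP-D3(BJ)/def2-SVP, 0.9 kcal/mol away, inside the margin.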